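Here is the step on the board: `CC(=O)[C:8]#[N+:4][O-:5].C[C:1](c1ncco1)=[S:9]>>CC(=O)[C:8]1=[N:4][O:5][C@:1](C)(c2ncco2)[S:9]1`. Two bonds form, C8-S9 and O5-C1, and each joins one molecule to the other. No bond breaks outright. S9-C1 drops to a single bond, and C8-N4, drawn triple on the left, is drawn double on the right. Reading round the new connections we pass C8, N4, O5, C1 and S9, so the product holds a new ring of five atoms. C8 keeps its acetyl group, and C1 keeps its methyl group and its ring of carbon, nitrogen and oxygen atoms.

The step drawn here, read from left to right, is a 1,3-dipolar cycloaddition of a nitrile oxide to a thiocarbonyl group.

Now the questions for the board. How high is the barrier of this step? Which kind of energy do we quote, and from which zero do we count? We have one saddle point and several numbers for it, so let us take them in turn.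

Barriers are counted from the separated molecules; unless something else is named they are given in electronic energy, in the gas phase, at ωB97M-V/def2-TZVP//B3LYP-D3(BJ)/def2-SVP. For our saddle point the calculation finds a barrier in electronic energy above the separated molecules at ωB97M-V/def2-TZVP//B3LYP-D3(BJ)/def2-SVP in the gas phase that comes to 4.4 kcal/mol.

We now walk through the kinds of energy and keep the same zero. Zero-point energy comes in, and we read a barrier in electronic energy with zero-point energy above the separated molecules at ωB97M-V/def2-TZVP//B3LYP-D3(BJ)/def2-SVP in the gas phase that comes to 4.9 kcal/mol. Enthalpy is the next kind, with a barrier in enthalpy above the separated molecules at ωB97M-V/def2-TZVP//B3LYP-D3(BJ)/def2-SVP in the gas phase that comes to 4.6 kcal/mol.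

The free energy of activation is the difference in Gibbs energy between the saddle point and the starting point of the count, at a stated temperature and standard state. Our opening figure of that kind is a barrier in free energy (harmonic, 1 atm) above the separated molecules at ωB97M-V/def2-TZVP//B3LYP-D3(BJ)/def2-SVP in the gas phase that comes to 18.1 kcal/mol. Next we change the treatment of the low modes, and the calculation reports a barrier in free energy (low modes after Grimme, 1 atm) above the separated molecules at ωB97M-V/def2-TZVP//B3LYP-D3(BJ)/def2-SVP in the gas phase that comes to 18.9 kcal/mol. Then we change the standard state, which brings a barrier in free energy (harmonic, 1 M) above the separated molecules at ωB97M-V/def2-TZVP//B3LYP-D3(BJ)/def2-SVP in the gas phase that comes to 16.3 kcal/mol. Its low-mode companion is a barrier in free energy (low modes after Grimme, 1 M) above the separated molecules at ωB97M-V/def2-TZVP//B3LYP-D3(BJ)/def2-SVP in the gas phase that comes to 17.0 kcal/mol.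

So far every number stands on the separated molecules. How does the same saddle point look from the other zero? There we have a barrier in electronic energy above the complex of the two partners at ωB97M-V/def2-TZVP//B3LYP-D3(BJ)/def2-SVP in the gas phase that comes to 11.8 kcal/mol. The free-energy count brings a barrier in free energy (harmonic, 1 M) above the complex of the two partners at ωB97M-V/def2-TZVP//B3LYP-D3(BJ)/def2-SVP in the gas phase that comes to 14.2 kcal/mol. Its low-mode companion is a barrier in free energy (low modes after Grimme, 1 M) above the complex of the two partners at ωB97M-V/def2-TZVP//B3LYP-D3(BJ)/def2-SVP in the gas phase that comes to 13.1 kcal/mol.

How far apart do the two zeros lie? Counted from the complex of the two partners the barrier in electronic energy at B3LYP-D3(BJ)/def2-SVP in the gas phase is 9.8 kcal/mol higher than counted from the separated molecules. Keep basis-set superposition in mind: with a double-zeta basis, partners that sit close use each other's basis functions, so the complex and the saddle point both come out a few kcal/mol too low relative to the separated molecules.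

Where does the step lead, once the ring has closed?

The step has a -21.5 kcal/mol reaction energy in electronic energy between the minima at the two ends of the path at B3LYP-D3(BJ)/def2-SVP in the gas phase. The path has a -33.3 kcal/mol reaction energy in electronic energy between the minima at the two ends of the path at ωB97M-V/def2-TZVP//B3LYP-D3(BJ)/def2-SVP in the gas phase.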